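`[H]/N=[C:8](/N)[C:7](C)(C)[NH:3][C:9](=O)O`

Which bonds have to be made and broken in this step, and what barrier does it carry in two kinds of calculation?

The bonds to look at are C9-C8, C7-C8, N3-C9 and C7-N3, and they stand in this reaction: `[H]/N=[C:8](/N)[C:7](C)(C)[NH:3][C:9](=O)O>>C[C:7](C)=[NH:3].[H]/N=[C:8](/N)[C:9](=O)O`. A carbon-carbon bond forms, a carbon-carbon bond breaks, a carbon-nitrogen bond breaks and a carbon-nitrogen single bond becomes a double bond: this step and the other members of its class, steps that start from one molecule, taken from two public data sets and computed anew, share this pattern of bonds. The class takes in which changing bonds share an atom and leaves out all else in a structure; in size the members go up to 10 non-hydrogen atoms.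

Let us go through the drawing patiently. The reactant `[H]/N=[C:8](/N)[C:7](C)(C)[NH:3][C:9](=O)O` is a single open-chain molecule. C8 is the carbon of an amidine: it carries an imine nitrogen with its hydrogen and an amino group, and it is joined to C7. C7 bears two methyl groups and links C8 to N3. N3 carries one hydrogen and links C7 to C9. C9 is the carbon of a carbamic acid group, with a carbonyl oxygen and a hydroxyl group.

Now for the changes. C7-C8 breaks and N3-C9 breaks, which takes the chain apart at two places. C9-C8 forms, joining the amidine carbon directly to the acid carbon. C7-N3 rises to a double bond. At the saddle point the reacting atoms C7, C8, C9 and N3 form a ring of four atoms.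

Two molecules come out of this. One is the imine `C[C:7](C)=[NH:3]`, in which C7 now bears a double bond to N3. The other is `[H]/N=[C:8](/N)[C:9](=O)O`, in which C8 now bears C9, and that carbon is now a carboxylic acid carbon.

Geometries from B3LYP-D3(BJ)/def2-SVP; on them electronic energies in the gas phase, barriers from the minimum at the reactant end of the path. This step's barrier reads 96.8 kcal/mol at M06-2X/def2-TZVP and 95.5 kcal/mol at ωB97M-V/def2-TZVP, a move by -1.3 kcal/mol. Over 162 steps of the class, computed alike, that change has a median of -0.3 kcal/mol; its middle eight tenths run from -1.4 kcal/mol to +1.0 kcal/mol: this step lies inside that span. The class's median move is small, -0.3 kcal/mol, so it is the allowance that counts; the barrier at ωB97M-V/def2-TZVP of a next step computed alike is estimated by its barrier at M06-2X/def2-TZVP with the class's median added, give or take 1.3 kcal/mol: of the steps counted, eight of ten or more bear that out. Left as it stands, this step's 96.8 kcal/mol at M06-2X/def2-TZVP lies 1.3 kcal/mol from its barrier at ωB97M-V/def2-TZVP; the class's median added gives a sum of 96.5 kcal/mol, 1.0 kcal/mol away: within the allowance. The 162 steps counted include this step.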